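Look at the groups that sit on the ring in this reaction: `COC[c:8]1[n:3][n:2](C)[c:7](=O)[o:1]1>>COC[C:8]#[N+:3][N-:2]C.O=[C:7]=[O:1]`. As drawn, from left to right, this step is a loss of carbon dioxide from a 1,3,4-oxadiazol-2(3H)-one to a nitrile imine.

Start with the reactant, `COC[c:8]1[n:3][n:2](C)[c:7](=O)[o:1]1`. It is a single five-membered ring of two carbons, two nitrogens and one oxygen, and it carries no formal charges. Walk round it by the labels: O1 is bonded to C7 and C8, C8 to N3, N3 to N2, and N2 back to C7. What sits on each of these atoms? C8 carries a methoxymethyl group, joined through its methylene carbon. N2 carries a methyl group. C7 carries a carbonyl oxygen outside the ring, and this gives C7 three bonded heteroatoms: O1, N2 and that oxygen. N3 and O1 carry nothing beyond their ring bonds.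

Which bonds break? Two ring bonds do: C8-O1 and N2-C7. Where do those cuts lie? One side of the ring between them holds C7-O1 alone, and the other side holds C8-N3 and N3-N2. Cutting both leaves two pieces. What does the piece with C7 become? It is carbon dioxide, `O=[C:7]=[O:1]`: C7-O1 rises to a double bond, and C7 now bears two doubly bonded oxygens. And the other piece? It is the nitrile imine `C[N-:2][N+:3]#[C:8]COC`, an open chain with C8-N3 drawn as a triple bond, a formal positive charge on N3 and a formal negative charge on N2. C8 still bears the methoxymethyl group, and N2 still bears the methyl group.

Both barriers are electronic energies in the gas phase, counted from the reactant at its lowest located minimum, on geometries from B3LYP-D3(BJ)/def2-SVP. At M06-2X/def2-TZVP this step's barrier is 58.3 kcal/mol, at ωB97M-V/def2-TZVP 59.1 kcal/mol: a move by +0.8 kcal/mol. In its class, 82 steps computed alike, the same change comes to +0.8 kcal/mol in the median and to between +0.5 kcal/mol and +1.4 kcal/mol in eight of ten: this step lies inside that span. What to allow for on a next step of this class computed alike: 0.6 kcal/mol around the barrier at M06-2X/def2-TZVP with the class's median added, as in eight of ten or more of these steps. For this step too the sum came within the allowance: 59.1 kcal/mol, 0.0 kcal/mol from its barrier at ωB97M-V/def2-TZVP; without the median added the miss is 0.8 kcal/mol; this step is one of the 82 steps counted.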